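The drawing holds one reactant, with a methylene carbon between two oxygens, an isopropyl group on one oxygen and a methylamino group on the other: `CN[O:8][CH2:6][O:1][CH:3](C)C>>CN[O:8][CH:3](C)C.[O:1]=[CH2:6]`. Sorted by what happens to the bonds, this step stands with steps that start from one molecule, from two public data sets, recomputed at one level, in which likewise a carbon-oxygen bond forms, two carbon-oxygen bonds break and a carbon-oxygen single bond becomes a double bond. The class takes in which changing bonds share an atom and leaves out all else in a structure; in size the members go up to 10 non-hydrogen atoms.

Which labels go with these groups? C6 is the methylene carbon, bonded to O8 and O1. O8 links C6 to the nitrogen of the methylamino group. O1 links C6 to C3, the isopropyl carbon that bears two methyl groups and one hydrogen.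

Which bonds change? Two bonds break, C3-O1 and C6-O8. One bond forms, C3-O8. C6-O1 rises to a double bond. The reacting atoms are C3, O1, C6 and O8, and at the saddle point they form a ring of four atoms.

What is new in the products? There are two molecules where the drawing began with one. In the larger product, the new bond C3-O8 puts the isopropyl group on O8, which now bears C3 and the nitrogen. The other product is formaldehyde, in which C6 bears two hydrogens and a double bond to O1.

B3LYP-D3(BJ)/def2-SVP, gas phase, for energies, geometries and harmonic frequencies alike; in this class one molecule passes through the saddle point, and both barriers count from the minimum at the reactant end of the path. Zero-point energy is what a molecule's vibrations keep at absolute zero; a barrier takes in its change from starting point to saddle point. With zero-point energy the barrier of this step reads 63.7 kcal/mol, in electronic energy 66.9 kcal/mol: they differ by the correction, -3.2 kcal/mol. Among 110 steps of this class the correction runs from -3.4 kcal/mol to -1.6 kcal/mol in four cases of five, with -2.7 kcal/mol as its median; the step told here lies inside that range. For a further step of the class: its electronic barrier less 2.7 kcal/mol, margin 1.1 kcal/mol: enough in at least four of five counted steps. Tried on this step: 66.9 kcal/mol with 2.7 kcal/mol taken off comes to 64.2 kcal/mol; the calculation gives 63.7 kcal/mol: 0.5 kcal/mol off, inside the margin.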